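On seeing `n1cnc(c2c(O[c:7]3[cH:5][cH:8]cc(n3)C(F)(F)F)nn(C3CC3)c12)N.F[C:4](F)F>>[C@@H:5]1([C:4](F)(F)F)[CH:8]=CC(=N[C:7]1Oc1c2c(ncnc2N)n(n1)C1CC1)C(F)(F)F`, the forecaster thought of a small and strongly electrophilic radical meeting an electron-poor ring.

In kind, the step is an attack of a small carbon radical on a carbon of a six-membered aromatic ring.

What can be read off the drawing before anything is estimated? The substrate has a six-membered ring with one nitrogen. That nitrogen lies between C7 and the ring carbon that bears a trifluoromethyl group. C7 carries an oxygen, which links the ring to a fused heterocycle with an amino group and a cyclopropyl group. C5 is a ring carbon with one hydrogen, bonded to C7 and C8. C4 is the carbon of the trifluoromethyl radical. C5-C4 forms, and C7-C5 and C5-C8 drop to single bonds. In the product, C5 carries a hydrogen and the new trifluoromethyl group, and C7 is drawn as the radical centre.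

What would the structures alone suggest? The forecaster reasoned that a strong carbon-carbon bond would be gained. It expected an early transition state and a small barrier for that reason. The forecaster argued that the oxygen on C7 would donate electron density to C5 and favour attack there. The ring nitrogen and the ring trifluoromethyl group should weaken the polar attraction, and they should raise the barrier somewhat above that of a simple benzene ring. The forecaster thought that weak contact with the fused heterocycle might lower the barrier slightly. The forecaster concluded that the barrier would be low and positive. An early transition state should leave the forming C5-C4 bond long, beyond a normal single bond.

Two things now have to be known: how high the barrier stands and how long that bond is at the saddle point. And what stands behind any energy quoted here?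

The measure is gas-phase electronic energy, from the isolated molecules.

Both energies and geometries were obtained with OrbMol v2 (a neural network potential).

How high, then, is the climb? The step faces a 2.4 kcal/mol barrier. The blind guess of 5.0 kcal/mol for the barrier came out 2.6 kcal/mol too high. A single initial conformer lies behind the barrier.

What of the balance between the two sides? The calculation arrives at a -26.7 kcal/mol reaction energy, between the separated, relaxed molecules of the two sides.

Next, what do the ring bonds at the attacked carbon look like in each structure? The first of them shows C7-C5 at 1.40 Å at the path's reactant end, a C7-C5 distance of 1.42 Å at the saddle point and a C7-C5 distance of 1.50 Å at the product end of the path. Its neighbour in the ring shows C5-C8 measuring 1.37 Å at the path's start, a C5-C8 distance of 1.40 Å at the transition state and a C5-C8 distance of 1.50 Å in the path's last minimum.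

What remains is the new bond itself. The optimised structures give C5-C4 of length 1.54 Å at the path's end. Beside it stands a C5-C4 distance of 2.25 Å at the transition state. The forecast of 2.28 Å for C5-C4 came out 0.03 Å too long. The potential approximates ωB97M-V with def2-TZVPD. A shift fitted to DFT on steps of this kind raised the energy of the separated reactants by four tenths of a kcal/mol.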